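What does it cost to shift the charges of this adduct with one pyridone as the only partner? The step as drawn is `[O-:5][C@@]([NH2+:4]CCC)(OCC(F)(F)F)c1c(c2cc(ccc2n1Cc1cc(ccc1F)F)C(F)(F)F)NC(=O)N.[c:8]1(=[O:2])[nH:3]cccc1>>c1c(Cn2c3ccc(C(F)(F)F)cc3c(NC(N)=O)c2[C@@]([NH:4]CCC)([OH:5])OCC(F)(F)F)c(F)ccc1F.[OH:2][c:8]1cccc[n:3]1`. In kind, the step is a proton relay via 2-pyridone which converts a zwitterionic tetrahedral adduct into the neutral one.

On the left, the substrate has a tetrahedral carbon with four different groups on it: N4, which bears a propyl chain and a formal plus charge; O5, which bears a formal minus charge; a trifluoroethoxy group; and an indole ring. That ring has a urea group on the neighbouring ring carbon, a trifluoromethyl group on its benzene part and a difluorobenzyl group on its nitrogen. None of these three is bonded to a reacting atom. The pyridone is a six-membered ring in which N3 bears H3 and is bonded to C8, and C8 bears O2.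

Two bonds form, O5-H3 and H4-O2, and two break, N4-H4 and N3-H3. H4 moves from N4 to O2, and H3 moves from N3 to O5. On the right, N4 and O5 are neutral, and O2 carries the former H4 in a hydroxypyridine.

So two hydrogens change partners. At the saddle point, which of them sits closer to its new oxygen? Which nitrogen has the tighter grip on its hydrogen?

The reactant has an N4-H4 separation of 1.05 Å at the path's start and N3-H3 at 1.05 Å at the start of the path. On the nitrogen side of the saddle point, N4-H4 at the transition state, 1.13 Å, is shorter than N3-H3, 1.35 Å. On the oxygen side, O5-H3 in the transition state, 1.15 Å, is shorter than H4-O2, 1.43 Å. The product has O5-H3 of length 1.00 Å in the path's last minimum and H4-O2 at 1.00 Å at the end of the path.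

How are the bonds shared at the saddle point? As for the numbers used here, GFN2-xTB gave the Wiberg bond orders. Around H3 the computation shows O5-H3 with a bond order of 0.50 at the saddle point and N3-H3 with a bond order of 0.36. Around H4 the bonds are N4-H4 with a bond order of 0.65 and H4-O2 with a bond order of 0.23.

C8 and O2 are drawn with a double bond on the left and a single bond on the right. What does that bond look like between the two? The ring carries O2-C8 with a bond order of 1.36.

That leaves the cost. Both energies and geometries rest on OrbMol v2 (a neural network potential). Here the scale is gas-phase free energy (low modes treated after Grimme, 298 K, 1 atm), from the reactant-side minimum, unless noted; at the reactant end the molecules lie together as a single complex. Shifting the two protons costs a 2.4 kcal/mol barrier. And how do the two sides compare? They are separated by a -0.9 kcal/mol reaction energy between the path's two minima, with the products still together as one complex. The path was followed from a single initial conformer. The potential was built to copy ωB97M-V in def2-TZVPD. The energy of the saddle point was lowered by three tenths of a kcal/mol, a correction fitted to DFT on related steps.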